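`CCCC[S:4]C.C=CC[CH2:9][Cl:1]`

S4 carries a methyl group and a butyl group. C9 is a methylene end: it bears Cl1, and its other carbon neighbour is a methylene that leads straight to the terminal alkene. The alkene therefore starts one carbon away from C9. Both partners are drawn neutral. The step as drawn: `CCCC[S:4]C.C=CC[CH2:9][Cl:1]>>C=CC[CH2:9][S@@+:4](C)CCCC.[Cl-:1]`. S4-C9 forms and C9-Cl1 breaks. On the right-hand side S4 is bonded to three carbons and has a positive formal charge, and Cl1 stands alone as a chloride anion.

The step drawn here, read from left to right, is a bimolecular alkylation of a sulfide by an alkyl halide to a sulfonium salt.

From the structures one would expect the sulfide to be only a moderately strong neutral nucleophile, and chloride would count as a decent leaving group. The forecaster reasoned that the primary carbon C9 would be open to backside attack by S4. The forecaster judged the alkene too remote to help, so C9 would behave as a plain alkyl carbon. It expected a barrier typical of a neutral sulfide displacing chloride at an unactivated primary carbon. The forecaster argued that charge separation would need solvation before it began to pay back. It inferred that the new bond would be only partly made while the old bond would already be stretched. The forecaster concluded that C9-Cl1 would change before S4-C9 and that the transition state would be late. The forecaster pictured the two changes coupled through a single saddle point with no intermediate, so the path would run in one stage.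

Now the calculation, and the conventions for these notes. In what comes next, energies are given in electronic energy at B3LYP-D3(BJ)/ma-def2-SVP (with p functions on hydrogen) in a conductor-like polarizable continuum model of acetonitrile, unless something else is named, and a barrier is counted from the complex of the two partners; the geometries were optimised in that medium too. Also, bond orders are Wiberg bond orders in the IAO basis.

Where does the transition state lie? The transition state lies at 44% of the stretch of the path in which the bonds change. Looking at C9 and its two partners S4 and Cl1, 44% into the stretch of the path in which the bonds change, the electronic energy at B3LYP-D3(BJ)/ma-def2-SVP (with p functions on hydrogen) in a conductor-like polarizable continuum model of acetonitrile stands at 15.4 kcal/mol above the complex of the two partners; S4-C9 is 2.56 Å long (bond order 0.35), C9-Cl1 is 2.38 Å long (0.45).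

How high is the saddle point? The climb comes out as a barrier of 15.4 kcal/mol in electronic energy above the complex of the two partners at B3LYP-D3(BJ)/ma-def2-SVP (with p functions on hydrogen) in a conductor-like polarizable continuum model of acetonitrile. Beside it stands a barrier of 23.3 kcal/mol in electronic energy above the complex of the two partners at ωB97M-V/def2-TZVP//B3LYP-D3(BJ)/ma-def2-SVP (with p functions on hydrogen) in a conductor-like polarizable continuum model of acetonitrile. The blind forecast of 25.0 kcal/mol for the barrier in electronic energy above the complex of the two partners at B3LYP-D3(BJ)/ma-def2-SVP (with p functions on hydrogen) in a conductor-like polarizable continuum model of acetonitrile lies 9.6 kcal/mol over the calculated value. The blind forecast that the transition state would be late does not hold: judged by how far the bond changes have come, the transition state is central. As for the sequence of the two bonds, the forecast that C9-Cl1 would change before S4-C9 along the path has the numbers leaning in its favour: the bond orders at the transition state put C9-Cl1 ahead, though not by enough on every measure for a firm call. The forecast that the path would run in one stage holds: the path runs in one stage.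

Now S4, C9 and Cl1 once more: 98% into the stretch of the path in which the bonds change, the electronic energy at B3LYP-D3(BJ)/ma-def2-SVP (with p functions on hydrogen) in a conductor-like polarizable continuum model of acetonitrile stands at 0.9 kcal/mol below the complex of the two partners; S4-C9 is 2.01 Å long (bond order 0.87), C9-Cl1 is 2.90 Å long (0.04).

The point at 98% of that stretch is not the path's end: its energy stands 9.3 kcal/mol above the minimum at the product end of the path. The step has a reaction energy in electronic energy between the minima at the two ends of the path at B3LYP-D3(BJ)/ma-def2-SVP (with p functions on hydrogen) in a conductor-like polarizable continuum model of acetonitrile that comes to -10.2 kcal/mol.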